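`C[c:2]1[n:1][n:5][cH:6][n:7][n:8]1.COC(=O)[C:9]#[C:10]C(F)(F)F`

We start with what the drawing gives us. The first reactant is a six-membered ring that holds four nitrogens. Its two carbons are C2 and C6. C2 carries a methyl group and sits between N1 and N8, while C6 carries a hydrogen and sits between N5 and N7. In the alkyne, C9 carries the ester group and C10 carries the trifluoromethyl group. We write the step on the board as `C[c:2]1[n:1][n:5][cH:6][n:7][n:8]1.COC(=O)[C:9]#[C:10]C(F)(F)F>>COC(=O)[C:9]1=[C:10](C(F)(F)F)[C@@H:6]2[N:5]=[N:1][C@@:2]1(C)[N:8]=[N:7]2`.

The step drawn here, read from left to right, is a Diels-Alder reaction of an azine with an alkyne.

Two bonds form, C2-C9 and C6-C10. In the product as we draw it, N1-N5 and N8-N7 are double bonds, and so is C9-C10.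

We ask what one would expect from these structures alone. The forecaster reasoned that the ring would supply the empty orbital and that the alkyne would have to donate. The alkyne should be a poor donor with those two groups on it, so the barrier should be raised by the pairing. The forecaster judged that a reactive ring would still keep the step accessible, and it guessed a figure for the barrier above the complex. The methyl group should make C2 the less electrophilic end, and C6 should be the more electrophilic one. The forecaster expected C6-C10 to change ahead of C2-C9. It expected both bonds to form in one event, so the path should run in one stage. The forecaster reasoned that two electron-poor partners, long new bonds and a partly disrupted ring would place the transition state centrally.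

Now we walk the path. Unless something else is named, an energy here is an electronic energy at B3LYP-D3(BJ)/def2-SVP in the gas phase and a barrier is counted from the complex of the two partners. By bond order is meant the Wiberg bond order in the IAO basis, by charge the IAO charge.

Our eyes go to the two forming bonds, C2-C9 and C6-C10. 3% into the stretch of the path in which the bonds change, the electronic energy at B3LYP-D3(BJ)/def2-SVP in the gas phase stands at 13.8 kcal/mol above the complex of the two partners; C2-C9 is 2.70 Å long (bond order 0.05), C6-C10 is 2.57 Å long (0.07).

Where on this stretch does the transition state lie? The transition state is reached at 40% of the stretch of the path in which the bonds change. The blind forecast that the transition state would be central does not hold: at the transition state the two forming bonds stand, on average, at 28% of their change in bond order; under 40% counts as early and over 60% as late, so it is early; the per cent of the stretch measures something else, the place on the way.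

How high is that saddle? The calculation gives a barrier that comes to 22.2 kcal/mol in electronic energy above the complex of the two partners at ωB97M-V/def2-TZVP//B3LYP-D3(BJ)/def2-SVP in the gas phase. Beside it stands a barrier that comes to 20.9 kcal/mol in electronic energy above the complex of the two partners at B3LYP-D3(BJ)/def2-SVP in the gas phase. The blind forecast of 25.0 kcal/mol for the barrier in electronic energy above the complex of the two partners at B3LYP-D3(BJ)/def2-SVP in the gas phase came out 4.1 kcal/mol too high.

How do C2-C9 and C6-C10 run against each other along the path? C2-C9 has made half of its change by 61% of the stretch of the path in which the bonds change. C6-C10 has made half of its change by 51% of that stretch. The blind forecast that C6-C10 would change before C2-C9 along the path has the numbers leaning in its favour: they put C6-C10 ahead, though not by enough on every measure for a firm call.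

The shape of the whole path comes next. The forecast that the path would run in one stage holds: along the path the bonds change in one stage.

Then we return to C2-C9 and C6-C10 on the far side of the saddle. 73% into the stretch of the path in which the bonds change, the electronic energy at B3LYP-D3(BJ)/def2-SVP in the gas phase stands at 0.8 kcal/mol above the complex of the two partners; C2-C9 is 1.95 Å long (bond order 0.68), C6-C10 is 1.67 Å long (0.84).

The point at 73% of that stretch is not the path's end: its energy stands 37.1 kcal/mol above the minimum at the product end of the path. For the step we find a -36.3 kcal/mol reaction energy in electronic energy between the minima at the two ends of the path at B3LYP-D3(BJ)/def2-SVP in the gas phase.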